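The carbons whose bonds change carry their atom labels in the reaction as drawn, `Fc1c(F)c(F)c([C:3]2=[CH:7][CH2:8]C[CH2:5]2)c(F)c1F>>Fc1c(F)c(F)c([C:3]2=[CH:5]C[CH:8]=[CH:7]2)c(F)c1F.[H][H]`.

As drawn, from left to right, this step is a loss of dihydrogen from a five-membered ring (a 1,4-elimination across the ring).

H8-H5 is the one new bond, and H8-C8 and C5-H5 are the two that break. The reactant, `Fc1c(F)c(F)c([C:3]2=[CH:7][CH2:8]C[CH2:5]2)c(F)c1F`, is a cyclopentene with a pentafluorophenyl group on the alkene carbon C3. Its ring runs from C3 to C7, on to C8, through an unlabelled methylene carbon to C5, and back to C3. C3 and C7 share the ring's double bond, and C7 bears one hydrogen. C8 and C5 are ring methylene carbons, C8 bonded to C7 and C5 bonded to C3. Each of them bears one of the hydrogens that are lost: H8 on C8, H5 on C5. Read along the ring through the double bond, C8, C7, C3 and C5 form a chain of four carbon atoms, with the two reacting hydrogens on its two ends. Read the other way, C8 and C5 are both bonded to the unlabelled methylene carbon, which keeps both of its hydrogens. The two hydrogens H8 and H5 end up bonded to each other in dihydrogen, `[H][H]`. Within the chain of four, C8-C7 rises to a double bond, C3-C5 rises to a double bond, and C7-C3 drops to a single bond. The five ring carbons stay bonded in the same sequence, and the bond from C3 to the pentafluorophenyl group stands as drawn on both sides. The product, `Fc1c(F)c(F)c([C:3]2=[CH:5]C[CH:8]=[CH:7]2)c(F)c1F`, is a cyclopentadiene with the pentafluorophenyl group on C3; C5, C7 and C8 each bear one hydrogen, and the unlabelled methylene carbon is its one saturated ring atom.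

In this class one molecule passes through the saddle point; level, geometries and harmonic frequencies: B3LYP-D3(BJ)/def2-SVP, gas phase; both barriers count from the reactant at its lowest located minimum.

Vibrations keep half a quantum each even at absolute zero: the zero-point energy; its change on the way to the saddle point goes into the barrier.

This reaction's barrier: 61.1 kcal/mol in electronic energy, 56.1 kcal/mol with zero-point energy; the correction is -5.0 kcal/mol.

In the 159 reactions counted for this class the median correction is -4.6 kcal/mol, four in five from -5.1 kcal/mol to -4.5 kcal/mol.

A margin of 0.5 kcal/mol around the electronic barrier less 4.6 kcal/mol took in at least four in five of these reactions: keep it for a further reaction.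

For this reaction the median correction gives 56.5 kcal/mol, the computed barrier 56.1 kcal/mol: a gap of 0.4 kcal/mol, inside the margin.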